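Read the drawing first: `Clc1cccc([C:8](=[O:4])[CH2:1][SiH3:7])c1>>Clc1cccc([C:8]([O:4][SiH3:7])=[CH2:1])c1`. On the left, C8 is a carbonyl carbon. It carries O4 by a double bond, an aryl ring with a chlorine in the meta position, and C1. C1 is a methylene carbon, and it carries the silyl group: Si7 with its three hydrogens. On the right, Si7 sits on O4, and C1 is a methylene end drawn double to C8. Which bonds have to change? Si7-O4 forms and Si7-C1 breaks. C1-C8 rises to a double bond, and C8-O4 drops to a single bond.

As drawn, from left to right, this step is a 1,3-shift of a silyl group from carbon to oxygen.

What would you expect from these structures alone? The forecaster pictured silicon bound to carbon and to oxygen at once on its way across. The forecaster reasoned that silicon can expand its coordination. The forecaster argued that a silicon-oxygen bond is much stronger than a silicon-carbon bond. It reasoned that this gain should outweigh the trade of the carbonyl pi bond for a weaker carbon-carbon pi bond. The forecaster judged that the aryl ring should conjugate at both ends of the step and that the distant chlorine should leave the balance alone. The forecaster concluded that the barrier should be accessible and that the reaction should run downhill.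

So how high is the barrier? You first have to fix what that word means: unless the sentence names something else, read every energy as electronic energy at ωB97M-V/def2-TZVP on geometries from B3LYP-D3(BJ)/def2-SVP in the gas phase and every barrier as measured from the reactant at its lowest located minimum. On that footing the calculation gives a 27.2 kcal/mol barrier above the reactant at its lowest located minimum, in electronic energy at ωB97M-V/def2-TZVP//B3LYP-D3(BJ)/def2-SVP in the gas phase. The blind forecast of 31.0 kcal/mol for the barrier in electronic energy above the reactant at its lowest located minimum at ωB97M-V/def2-TZVP//B3LYP-D3(BJ)/def2-SVP in the gas phase lies 3.8 kcal/mol over the calculated value.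

Is that the only number you could quote for this saddle point? Take the next kind of energy and you meet a 26.5 kcal/mol barrier above the reactant at its lowest located minimum, in electronic energy with zero-point energy at ωB97M-V/def2-TZVP//B3LYP-D3(BJ)/def2-SVP in the gas phase. Step on to enthalpy, and you find a 26.0 kcal/mol barrier above the reactant at its lowest located minimum, in enthalpy at ωB97M-V/def2-TZVP//B3LYP-D3(BJ)/def2-SVP in the gas phase. Going from electronic energy to enthalpy at B3LYP-D3(BJ)/def2-SVP in the gas phase lowers the barrier, counted from the reactant at its lowest located minimum, by 1.2 kcal/mol. Free energy comes next, with a 27.5 kcal/mol barrier above the reactant at its lowest located minimum, in free energy (harmonic, 1 atm) at ωB97M-V/def2-TZVP//B3LYP-D3(BJ)/def2-SVP in the gas phase. Going from electronic energy to free energy (harmonic, 1 atm) at B3LYP-D3(BJ)/def2-SVP in the gas phase moves the barrier, counted from the reactant at its lowest located minimum, by 0.3 kcal/mol: the two values count as about the same. And the low modes? Their treatment after Grimme brings a 27.1 kcal/mol barrier above the reactant at its lowest located minimum, in free energy (low modes after Grimme, 1 atm) at ωB97M-V/def2-TZVP//B3LYP-D3(BJ)/def2-SVP in the gas phase.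

What is a standard state? It fixes the reference concentration of each dissolved species, and a free energy always refers to one. Switch the reference and the harmonic treatment shows a 27.5 kcal/mol barrier above the reactant at its lowest located minimum, in free energy (harmonic, 1 M) at ωB97M-V/def2-TZVP//B3LYP-D3(BJ)/def2-SVP in the gas phase. The Grimme treatment then shows a 27.1 kcal/mol barrier above the reactant at its lowest located minimum, in free energy (low modes after Grimme, 1 M) at ωB97M-V/def2-TZVP//B3LYP-D3(BJ)/def2-SVP in the gas phase.

Where does the step lead?

The path ends with a reaction energy of -7.5 kcal/mol between the minima at the two ends of the path, in electronic energy at ωB97M-V/def2-TZVP//B3LYP-D3(BJ)/def2-SVP in the gas phase. The geometry method shows a reaction energy of -4.9 kcal/mol between the minima at the two ends of the path, in electronic energy at B3LYP-D3(BJ)/def2-SVP in the gas phase. The step also has a reaction energy of -7.0 kcal/mol between the reactant and the product, each at its lowest located minimum, in electronic energy at ωB97M-V/def2-TZVP//B3LYP-D3(BJ)/def2-SVP in the gas phase. The blind forecast of -14.0 kcal/mol for the reaction energy in electronic energy between the reactant and the product, each at its lowest located minimum at ωB97M-V/def2-TZVP//B3LYP-D3(BJ)/def2-SVP in the gas phase lies 7.0 kcal/mol under the calculated value.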